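Both paths start from the same two molecules, the ylide `C/[N+:1]([CH2-:7])=[CH:9]/[C:3](C)=O` and the alkyne `COC[C:5]#[CH:4]`. In the ylide, N1 carries a methyl group and two further carbons: C7, a methylene end, and C9, which bears one hydrogen and, through C3, the acetyl group. In the alkyne, C5 bears the methoxymethyl group and C4 bears only hydrogen. On either path, C7 and C9 must each gain a bond to one carbon of the triple bond, the triple bond C5-C4 ends as a double bond, and the double bond C9-N1 ends as a single bond. Each product is a five-membered ring with one nitrogen in it.

The fork lies in how these four carbons pair up. C9 and C5 each carry a substituent; C7 and C4 carry none. One path, named substituted carbon at substituted carbon, joins the two substituted carbons: `C/[N+:1]([CH2-:7])=[CH:9]/[C:3](C)=O.COC[C:5]#[CH:4]>>COC[C:5]1=[CH:4][CH2:7][N:1](C)[C@H:9]1[C:3](C)=O`. Here C9-C5 forms, C7-C4 forms, and the product is `COCC1=CCN(C)[C@H]1C(C)=O`. The other path, named substituted carbon at unsubstituted carbon, crosses the pairing: `C/[N+:1]([CH2-:7])=[CH:9]/[C:3](C)=O.COC[C:5]#[CH:4]>>COC[C:5]1=[CH:4][C@@H:9]([C:3](C)=O)[N:1](C)[CH2:7]1`. Here C9-C4 forms, C7-C5 forms, and the product is `COC[C:5]1=[CH:4][C@@H:9]([C:3](C)=O)[N:1](C)[CH2:7]1`. The two rings are isomers: C5 is bonded to C9 in one and to C7 in the other.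

Three questions stand open. How high is the barrier on each path? Do the two barriers lie apart? And how do the two transition states differ in the way their forming bonds share the change?

Each transition state is s-cis: the oxygen of the non-reacting carbonyl group on C9 lies on the same side of its bond to C9 as the double bond C9-N1. For the discussion of bonds and atoms below, the charges are IAO charges and the bond orders are of Wiberg's kind, in the IAO basis, at B3LYP-D3(BJ)/def2-SVP. Where do the saddle points stand on their paths? The transition state is early in both paths.

The height of each saddle point comes next. Here the level is ωB97M-V/def2-TZVP//B3LYP-D3(BJ)/def2-SVP in the gas phase, energies are told in electronic energy and a barrier is measured from the separated molecules, save where something else is named. Setting the two paths side by side, the barrier in electronic energy above the separated molecules at ωB97M-V/def2-TZVP//B3LYP-D3(BJ)/def2-SVP in the gas phase on the substituted carbon at substituted carbon path, 4.6 kcal/mol, and that on the substituted carbon at unsubstituted carbon path, 4.8 kcal/mol, are about the same. How far apart are the two? The barrier in electronic energy above the separated molecules at ωB97M-V/def2-TZVP//B3LYP-D3(BJ)/def2-SVP in the gas phase of the substituted carbon at unsubstituted carbon path and that of the substituted carbon at substituted carbon path lie 0.2 kcal/mol apart, which counts as about the same. The substituted carbon at substituted carbon path and the substituted carbon at unsubstituted carbon path lie too close to name a winner. Turning from the saddle points to the two rings, the reaction energy in electronic energy between the separate, relaxed molecules of the two sides at ωB97M-V/def2-TZVP//B3LYP-D3(BJ)/def2-SVP in the gas phase on the substituted carbon at substituted carbon path, -73.2 kcal/mol, and that on the substituted carbon at unsubstituted carbon path, -72.5 kcal/mol, are about the same.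

What, then, separates the two transition states? One set of quantities can be dealt with at once: the two paths are about the same in the mean share of their change in bond order that the two forming bonds have made, the charge on C9 and the charge on C7, all at the transition state. How evenly do the two forming bonds share the change on each path? The synchronicity at the transition state of the substituted carbon at substituted carbon path, 0.76, is smaller than that at the transition state of the substituted carbon at unsubstituted carbon path, 0.88.

The charges on the two carbons of the former triple bond can be read path by path. On both paths, C5 is the carbon that carries the methoxymethyl group and C4 the one that carries hydrogen. On the path that joins C9 to C5, the calculation has a charge of -0.06 e on C5 at the transition state of the substituted carbon at substituted carbon path and a charge of -0.25 e on C4. On the path that joins C9 to C4, it has a charge of -0.08 e on C5 at the transition state of the substituted carbon at unsubstituted carbon path and a charge of -0.24 e on C4.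

One further pair of barriers completes the account: the barrier in electronic energy above the separated molecules at B3LYP-D3(BJ)/def2-SVP in the gas phase on the substituted carbon at substituted carbon path, 1.1 kcal/mol, and that on the substituted carbon at unsubstituted carbon path, 1.7 kcal/mol, are about the same.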